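Question: what is each molecule in this step, which bonds are new on the product side, which are gone, and what does the calculation give for the two sides?

The structures as drawn, `CC(C)(C)[C:9](c1cccc(Cl)c1)=[O+:6][BH3-:3]>>CC(C)(C)[C@@H:9](c1cccc(Cl)c1)[O:6][BH2:3]`, place a tert-butyl group and a meta-chlorophenyl group on the carbonyl carbon C9, and boron B3 on the carbonyl oxygen O6.

The step drawn here, read from left to right, is a hydride shift from boron to carbon in the Lewis adduct of a borane and a carbonyl compound.

The left side is one molecule, the adduct of borane with tert-butyl meta-chlorophenyl ketone. In it O6 carries a formal positive charge and B3 a formal negative charge. B3 holds three hydrogens, H3 among them, while C9 holds none, and C9-O6 is drawn as a double bond.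

The right side is also one molecule, an alkoxyborane with no formal charge on any atom. The new bond on this side is H3-C9, and the bond that is gone is B3-H3. One bond forms and one breaks, and the hydrogen H3 is the atom they share. C9-O6 drops to a single bond. B3 is left with two hydrogens and O6 with two single bonds. C9, planar as a carbonyl carbon in the drawing of the left side, is a stereocentre on the right, drawn as one configuration.

The level is B3LYP-D3(BJ)/def2-SVP in the gas phase, for geometries and harmonic frequencies too; a reaction energy here is the product side's energy less the reactant side's, taken between the reactant and the product, each at its lowest located minimum; the class is one in which one molecule becomes another; each species counts as an ideal gas at 1 atm, 298.15 K. The correction of this step is +2.6 kcal/mol: its reaction energy is -37.4 kcal/mol in electronic energy and -34.8 kcal/mol in free energy. The number of molecules stays the same, so translation and nearly all rotation carry over: the entropy term alone comes to +0.6 kcal/mol; the remaining +2.0 kcal/mol of the correction comes from zero-point energy and thermal enthalpy. For the 14,077 computed steps of whatever class in which one molecule becomes another, the largest with 26 non-hydrogen atoms, around a median of 0.0 kcal/mol, four in five of the corrections lie from -1.7 kcal/mol to +2.8 kcal/mol; a step of an unknown class can go by its electronic reaction energy alone, give or take 2.8 kcal/mol. In this class by itself 253 steps are counted: a median correction of +2.8 kcal/mol, with four in five from +1.7 kcal/mol to +3.7 kcal/mol; the step told here stands inside that range. To estimate the reaction energy in free energy of a further step of this class, add 2.8 kcal/mol to its electronic reaction energy and allow 1.1 kcal/mol (how far that range reaches from its median); both margins are on the correction between the two kinds of energy, neither on the level's own error. On this step the coarser rule adds nothing: -37.4 kcal/mol against -34.8 kcal/mol computed, 2.6 kcal/mol apart, inside the coarser rule's margin of 2.8 kcal/mol. The class's rule on this step: -37.4 kcal/mol plus 2.8 kcal/mol gives -34.6 kcal/mol, 0.2 kcal/mol from the computed -34.8 kcal/mol, inside the class's margin of 1.1 kcal/mol; on this step the class's rule is the closer of the two.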